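`N[C@@H:5]([CH:8]=O)[C:2](O)=[O:6]`

One bond has to be made and one has to be broken here: C8-O6 forms and C5-C8 breaks, in the reaction `N[C@@H:5]([CH:8]=O)[C:2](O)=[O:6]>>N/[CH:5]=[C:2](\O)[O:6][CH:8]=O`. By its class are meant the steps of two public data sets, computed anew, that share its pattern of bonds formed, broken and changed in order between the same elements.

The reactant is a small amino acid with an aldehyde in place of a side chain. C5 is its one stereocentre, drawn with a defined configuration, and it carries four things: the amino group, one hydrogen, the formyl carbon C8 and the carboxylic acid carbon C2. C2 has a hydroxyl group and a double bond to O6. C8 has one hydrogen and its own carbonyl oxygen. The molecule has no ring and no formal charge.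

Read as a transformation on the page, the formyl group leaves carbon C5 and lands on O6, the carbonyl oxygen of the acid. The formyl group stays whole as drawn: C8 keeps its hydrogen and its carbonyl oxygen. Nothing changes at the amino group or at the hydroxyl group on C2, and no hydrogen changes place. At the saddle point the reacting atoms C5, C2, O6 and C8 form a ring of four atoms. In the same step C5-C2 rises to a double bond and C2-O6 drops to a single bond. What is new in the product, an open chain, is a formate ester at O6 on a carbon-carbon double bond that carries the amino group at C5 and the hydroxyl group at C2; C5 is no longer a stereocentre.

Gas phase, electronic energies, barriers from the minimum at the reactant end of the path; the geometries come from B3LYP-D3(BJ)/def2-SVP. At B3LYP/def2-SVP this step's barrier is 51.0 kcal/mol, at B3LYP-D3(BJ)/def2-SVP 51.1 kcal/mol: a move by +0.1 kcal/mol. That move has a median of +0.3 kcal/mol in its class (241 steps computed alike) and runs from -0.4 kcal/mol to +0.7 kcal/mol in eight of ten: this step lies inside that span. A small median move, +0.3 kcal/mol: what counts on a next step of this class computed alike is the allowance, 0.7 kcal/mol around the barrier at B3LYP/def2-SVP with the median added: it held in eight of ten or more of these steps. For this step too the sum came within the allowance: 51.3 kcal/mol, 0.2 kcal/mol from its barrier at B3LYP-D3(BJ)/def2-SVP; with nothing added the two barriers lie 0.1 kcal/mol apart; this step is itself among the 241 steps counted.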